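We begin at the reactant end of the path, with the two partners as drawn on the board: `[CH2:5]=[N+:2]=[N-:9].C1CC[C:3](C2CC2)=[CH:8]C1>>C1CC[C@@:3]2(C3CC3)[CH2:5][N:2]=[N:9][C@H:8]2C1`.

The step drawn here, read from left to right, is a 1,3-dipolar cycloaddition of a diazo compound to an alkene.

Let us read the left side atom by atom. The diazo compound `[CH2:5]=[N+:2]=[N-:9]` is a chain of three heavy atoms. C5 carries two hydrogens and is drawn with a double bond to N2, N2 carries the formal positive charge, and N9, at the other end of the chain, carries the formal negative charge. Its partner `C1CC[C:3](C2CC2)=[CH:8]C1` is a six-membered ring with a cyclopropyl group on it. We find that group on C3. C3-C8 is drawn double, and C8 carries one hydrogen.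

Now the right side, `C1CC[C@@:3]2(C3CC3)[CH2:5][N:2]=[N:9][C@H:8]2C1`. The product holds a five-membered ring with both nitrogens in it, fused to the six-membered carbon ring. Walking round the new ring we meet C3, C5, N2, N9 and C8, and then we are back at C3. Two bonds form: C5-C3 and N9-C8. C5-N2 drops to a single bond, and C3-C8 drops to a single bond. N2 and N9 stand joined by a double bond on both sides of the drawing, and the formal charges on them are gone on the right. C3 now has four carbon neighbours: C5, C8, a ring methylene and the cyclopropyl carbon. C8 keeps its hydrogen.

Before we read any distance or energy, we fix what our numbers mean. The level is B3LYP-D3(BJ)/def2-SVP in the gas phase, the energies are given in electronic energy and a barrier is counted from the complex of the two partners, unless something else is named. The bond orders are of Wiberg's kind, in the IAO basis.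

Our eyes go to C5-C3 and N9-C8, and in the calculation the point at 3% of the stretch of the path in which the bonds change has an electronic energy at B3LYP-D3(BJ)/def2-SVP in the gas phase of 13.0 kcal/mol above the complex of the two partners, with 2.60 Å for C5-C3 (bond order 0.06), 2.58 Å for N9-C8 (0.05).

Where on the path does the transition state lie? The transition state is reached at 37% of the stretch of the path in which the bonds change.

How far have the two forming bonds come there? At the transition state the two forming bonds stand, on average, at 35% of their change in bond order; under 40% counts as early and over 60% as late, so it is early; the per cent of the stretch measures something else, the place on the way.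

How high does the path reach? The climb comes out as a 22.8 kcal/mol barrier at B3LYP-D3(BJ)/def2-SVP in the gas phase, in electronic energy, above the complex of the two partners, beside a 25.2 kcal/mol barrier at ωB97M-V/def2-TZVP//B3LYP-D3(BJ)/def2-SVP in the gas phase, in electronic energy, above the complex of the two partners.

We go back to C5 and C3, and to N9 and C8, where the computed path has the point at 97% of the stretch of the path in which the bonds change has an electronic energy at B3LYP-D3(BJ)/def2-SVP in the gas phase of 13.4 kcal/mol below the complex of the two partners, with 1.59 Å for C5-C3 (bond order 0.94), 1.69 Å for N9-C8 (0.88).

From the point at 97% of that stretch the energy has 10.5 kcal/mol yet to fall to the minimum at the product end of the path.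

For the step as a whole we write down a reaction energy of -23.9 kcal/mol at B3LYP-D3(BJ)/def2-SVP in the gas phase, in electronic energy, between the minima at the two ends of the path. With the geometries unchanged, a better level, ωB97M-V/def2-TZVP, gives this step a reaction energy of -31.6 kcal/mol.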